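What happens, atom by atom, in the step `[CH:7]#[N+:2][O-:6].O=C1CCC[CH:5]=[C:4]1Cl>>O=C1CCC[C@@H:5]2[O:6][N:2]=[CH:7][C@:4]12Cl`?

In the cyclic ketone `O=C1CCC[CH:5]=[C:4]1Cl`, C4 carries a chlorine and is bonded to the ketone carbon, and C5, at the other end of the double bond C4-C5, carries one hydrogen and a methylene group. In `[CH:7]#[N+:2][O-:6]`, C7 carries one hydrogen and is triply bonded to N2, which has a formal positive charge; N2 is bonded to O6, which has a formal negative charge.

As drawn, from left to right, this step is a 1,3-dipolar cycloaddition of a nitrile oxide to an alkene.

The ring of the ketone has six atoms: the ketone carbon, three methylene groups, C5 and C4. The product is `O=C1CCC[C@@H:5]2[O:6][N:2]=[CH:7][C@:4]12Cl`. In it, C7-C4 and O6-C5 are new bonds, and no drawn bond is gone. C4-C5 drops to a single bond. C7-N2 is drawn triple in the reactant and double in the product. The product shows no formal charge on N2 or O6. C4, C5, O6, N2 and C7 make up a ring of five atoms, fused to the ring of six at C4-C5. In the product, C4 is bonded to chlorine, the ketone carbon, C5 and C7. C5 is bonded to hydrogen, a methylene group, C4 and O6. Both C4 and C5 are drawn with a defined configuration.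

One set of geometries, optimised at B3LYP-D3(BJ)/def2-SVP, serves both levels; a reaction energy is the difference between the separate, relaxed molecules of the two sides; electronic energies in the gas phase are used throughout.

For this step the calculation gives a reaction energy of -30.6 kcal/mol at B3LYP/def2-SVP and of -37.2 kcal/mol at B3LYP-D3(BJ)/def2-SVP; that is a shift of -6.6 kcal/mol.

Over 1,539 counted steps of this class, the same change of level shifts the reaction energy by -7.3 kcal/mol in the median, by -8.8 kcal/mol to -5.9 kcal/mol in eight of ten; this step is among those counted and lies inside that span.

On a further step of the class, the class's rule gives its reaction energy at B3LYP-D3(BJ)/def2-SVP as the one at B3LYP/def2-SVP less 7.3 kcal/mol, give or take 1.5 kcal/mol, that span's farthest reach from its median; the margin is on the shift between the two levels alone, not on how accurate either level is.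

Applied to this step, the rule turns -30.6 kcal/mol into -37.9 kcal/mol (less 7.3 kcal/mol); the value computed at B3LYP-D3(BJ)/def2-SVP is -37.2 kcal/mol, 0.7 kcal/mol away, inside the margin.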